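Which bonds have to be made and broken in `[CH2:8]=[NH+:5][CH2-:2].C[C:1](C)=[CH:3]C(F)(F)F>>C[C:1]1(C)[CH2:8][NH:5][CH2:2][C@@H:3]1C(F)(F)F`, and what does each molecule bring to them?

The step drawn here, read from left to right, is a 1,3-dipolar cycloaddition of an azomethine ylide to an alkene.

Two bonds have to be made, C8-C1 and C2-C3, and each joins an end of one molecule to an end of the other. What is lost is one bond out of each of two double bonds: C8-N5 drops to a single bond, and C1-C3 drops to a single bond.

The molecule `[CH2:8]=[NH+:5][CH2-:2]` is a chain of three heavy atoms, with N5 in the middle. N5 bears one hydrogen and a formal positive charge. C8 is a methylene end, doubly bonded to N5, and C2 is a methylene end with a formal negative charge. Its partner, `C[C:1](C)=[CH:3]C(F)(F)F`, is an alkene with its double bond between C1 and C3. C1 carries two methyl groups, and C3 carries one hydrogen and the trifluoromethyl group.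

On the product side stands one molecule, `C[C:1]1(C)[CH2:8][NH:5][CH2:2][C@@H:3]1C(F)(F)F`, which has no formal charges. Its five-membered ring runs from C1 through C8, N5, C2 and C3 and closes back to C1. In this ring N5 is a neutral amine nitrogen with its hydrogen, and C1 bears no hydrogen. C3 is a stereocentre, drawn with one configuration.

Energies, geometries and harmonic frequencies alike come from B3LYP-D3(BJ)/def2-SVP, gas phase; the class is one in which two molecules become one; a reaction energy here is the product side's energy less the reactant side's, taken between the separate, relaxed molecules of the two sides; 298.15 K, every species an ideal gas at 1 atm. This step's reaction energy: -66.6 kcal/mol in electronic energy, -46.7 kcal/mol in free energy; the correction is +19.9 kcal/mol. By itself the entropy term is +15.3 kcal/mol: of two molecules' translation and rotation only one molecule's is left in the product; beside the entropy term stands +4.6 kcal/mol of zero-point energy and thermal enthalpy. Over 22,021 computed steps of every class in which two molecules become one (up to 28 non-hydrogen atoms), the median correction is +18.1 kcal/mol, four in five from +16.1 kcal/mol to +19.7 kcal/mol; so a step of no known class is estimated by its electronic reaction energy plus 18.1 kcal/mol, with 2.0 kcal/mol as the margin. That count is mostly of cycloadditions, though, and a whole class of any kind can lie outside its margin, often at about 15 kcal/mol. Set apart as this class, 449 counted steps show a median correction of +18.7 kcal/mol, with +17.6 kcal/mol to +19.7 kcal/mol for four in five; the step told here stands over that range. With the class known, add 18.7 kcal/mol to a further step's electronic reaction energy to get the one in free energy, with a margin of 1.1 kcal/mol, as far as that range reaches from the median; what the margin covers is the correction's spread, not the error of a reaction energy. For this step the coarser estimate is -48.5 kcal/mol, the computed value -46.7 kcal/mol: 1.8 kcal/mol away, inside the coarser rule's margin of 2.0 kcal/mol. With the class known, -66.6 kcal/mol plus 18.7 kcal/mol comes to -47.9 kcal/mol, which leaves 1.2 kcal/mol to the computed -46.7 kcal/mol, outside the class's margin of 1.1 kcal/mol; of the two the class's rule lands nearer.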